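`COc1cccc([C@@:5]2(C)[CH:1]=[CH:3][O:2]2)c1`

Which bonds have to be made and broken among C1, O2, C3 and C5 is read from the reaction as drawn: `COc1cccc([C@@:5]2(C)[CH:1]=[CH:3][O:2]2)c1>>COc1cccc(/[C:5](C)=[CH:1]/[CH:3]=[O:2])c1`. The step drawn here, read from left to right, is a four-electron ring opening of a 2H-oxete. The reactant is a four-membered ring of C5, C1, C3 and O2, with a double bond between C1 and C3. Besides its ring bonds to C1 and O2, C5 carries a methyl group and a meta-methoxyphenyl ring, and it is drawn as a stereocentre of one defined configuration. C1 and C3 each carry one hydrogen. One bond breaks, O2-C5, and no bond forms between atoms that stood apart. C1-C5 rises to a double bond, O2-C3 rises to a double bond, and C3-C1 drops to a single bond. The product is an open-chain enal: C3 is an aldehyde carbon with its hydrogen, and C5 is an alkene carbon bearing the methyl group and the aryl ring. The aryl ring and C3 are drawn on opposite sides of the C1-C5 double bond. No structure was relaxed in a solvent model: each such model acts on the gas-phase geometries as they are; a barrier is counted from the reactant at its lowest located minimum; barriers are told in electronic energy, at B3LYP-D3(BJ)/def2-SVP. This step's barrier stands at 20.1 kcal/mol in the gas phase and at 17.6 kcal/mol in a conductor-like polarizable continuum model of acetonitrile; the shift with the change of medium is -2.5 kcal/mol. Across the 318 steps counted in this class, this change of medium moves the barrier by -1.7 kcal/mol in the median; -2.4 kcal/mol to -0.8 kcal/mol covers eight of ten steps; this step is one of the counted; it lies below that span. With a further step of the class in view, take 1.7 kcal/mol off the value in the gas phase, and the result estimates that step's barrier in the conductor-like model of acetonitrile, plus or minus 0.9 kcal/mol, the span's greatest distance from the median; the margin is on the shift alone, not on how true the continuum model is; with 0.9 kcal/mol of margin on 1.7 kcal/mol, eight cases of ten share the sign of the shift, while its size runs from -2.4 kcal/mol to -0.8 kcal/mol. This step's barrier by the rule is 20.1 kcal/mol less 1.7 kcal/mol, which is 18.4 kcal/mol; in the conductor-like model of acetonitrile the calculation finds 17.6 kcal/mol; the gap, 0.8 kcal/mol, lies inside the margin; had nothing been taken off, 2.5 kcal/mol would lie between the two; the margin goes by the span's longer side, so a step past the end that lies nearer the median may still be inside it.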